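Which groups sit on the reacting atoms of `C[C:8](C)=[C:9]=O.C[C:4](C)=[C:5]=O>>C[C:8]1(C)[C:9](=O)[C:4](C)(C)[C:5]1=O`? Two methyl groups sit on C8 and two on C4, and neither of these carbons bears a hydrogen. C9 and C5 carry no carbon substituent of their own: each stands between a double bond to its methyl-bearing neighbour and a double bond to oxygen.

The step drawn here, read from left to right, is a [2+2] cycloaddition of two ketenes to a cyclobutane-1,3-dione.

Are the two molecules different? As drawn they share one structure, `CC(C)=C=O`, and only the labels tell them apart: one holds C8 and C9, the other C4 and C5. Each is a chain of three atoms joined by two consecutive double bonds, running from the carbon with the methyl groups through a central carbon to oxygen.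

Which atoms become joined? The methyl-bearing carbon of each molecule meets the central carbon of the other. C8-C5 forms, and C9-C4 forms. C8 and C4 stay unbonded to each other, and so do C9 and C5.

What happens to the double bonds already there? C8-C9 drops to a single bond, and C4-C5 drops to a single bond. The carbon-oxygen double bonds on C9 and C5 are drawn on both sides of the arrow, and no bond breaks.

What is new in the product, `C[C:8]1(C)[C:9](=O)[C:4](C)(C)[C:5]1=O`? It has a four-membered ring, built wholly of carbon. Around it, C8 and C4 each bear two methyl groups, and C9 and C5 are now ketone carbons.

Gas phase, electronic energies, barriers from the separated molecules; the geometries come from B3LYP-D3(BJ)/def2-SVP. 19.5 kcal/mol at M06-2X/def2-TZVP, 18.6 kcal/mol at ωB97M-V/def2-TZVP: this step's barrier moves by -0.9 kcal/mol between the two. In its class, 99 steps computed alike, the same change comes to -0.4 kcal/mol in the median and to between -1.3 kcal/mol and +0.2 kcal/mol in eight of ten: this step lies inside that span. A small median move, -0.4 kcal/mol: what counts on a next step of this class computed alike is the allowance, 0.9 kcal/mol around the barrier at M06-2X/def2-TZVP with the median added: it held in eight of ten or more of these steps. On this step itself 19.5 kcal/mol with the median added gives 19.1 kcal/mol, 0.5 kcal/mol from the 18.6 kcal/mol at ωB97M-V/def2-TZVP: within that allowance; without the median added the miss is 0.9 kcal/mol; this step is itself among the 99 steps counted.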